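Student: When someone quotes "the barrier" for `c1cc(Cn2c([c:2]([Cl:9])nc2CCCC)COC(=O)C)ccc1C(=O)O.C1CC[NH:3]C1>>c1(ccc(C(O)=O)cc1)Cn1c(n[c:2](c1COC(=O)C)[NH+:3]1CCCC1)CCCC.[Cl-:9]`, which number do they mean?

Tutor: Begin with the bonds: C2-N3 forms and C2-Cl9 breaks. The substrate is built on a five-membered ring with two nitrogens. One ring carbon, C2, bears Cl9. The pyrrolidine is a saturated five-membered ring too. Its nitrogen, N3, carries one hydrogen. In the product N3 is bonded to C2, keeps that hydrogen and bears a positive charge, while Cl9 is no longer bonded to C2 and stands apart as chloride. What happens here is an attack of a neutral amine at a heteroaryl carbon that bears chlorine.

Three questions are open. How high is the saddle point of this step? In which kind of energy is that height quoted? And from where is it counted?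

Let us fix the convention: gas-phase electronic energy is meant, counted from the isolated molecules, unless said otherwise. Geometries and energies are those of a neural network potential, OrbMol v2. On that convention the step has a 29.9 kcal/mol barrier, in electronic energy, above the separated molecules. The barrier comes from a single starting conformer.

Take the kind of energy next. The barrier counted from the separate molecules goes up by 15.0 kcal/mol as free energy (low modes after Grimme, at 298 K and 1 atm) replaces electronic energy. The treatment of low modes after Grimme places each vibration's entropy between that of a harmonic oscillator and that of a free rotor, the softer the vibration the closer to the rotor, while zero-point energy and enthalpy stay harmonic. The figure to quote here is a 44.9 kcal/mol barrier, in free energy, above the separated molecules.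

Now turn to the zero of the count. Two partners offer two zeros, and the calculation holds both. The electronic barrier is 6.7 kcal/mol higher from the two partners' complex than from the separated molecules. Electronic energy gives a 36.6 kcal/mol barrier, in electronic energy, above the complex of the two partners. Free energy gives a 37.7 kcal/mol barrier, in free energy, above the complex of both partners.

That leaves the product side. This step has a -18.4 kcal/mol reaction energy, in electronic energy, from the first minimum to the last, with the products still together as an ion pair (a count that starts at the reactant complex). The potential was fitted to ωB97M-V/def2-TZVPD. To agree with DFT on steps of this kind, the energy of the saddle point was lowered by three tenths of a kcal/mol.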